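What sits on and next to the reacting atoms can be read from the drawing: `COC(=O)[C:3]1=[C:2](c2cccc(Cl)c2)[CH2:8][C:6](=[O:4])[CH2:7]1>>COC(=O)[C:3]([C:2](c1cccc(Cl)c1)=[CH2:8])=[CH2:7].[C-:6]#[O+:4]`. As drawn, from left to right, this step is a cheletropic loss of carbon monoxide from a cyclic ketone to a diene.

Which groups flank the carbonyl carbon? The reactant is a five-membered cyclic ketone with one double bond in its ring. The carbonyl carbon C6, doubly bonded to O4, has two ring neighbours, the methylene carbons C7 and C8. C7 is bonded to C3, and C8 is bonded to C2.

What do the two carbons of the ring double bond carry? C3 bears a methyl ester group, attached through the ester's carbonyl carbon. C2 bears a phenyl ring with a chlorine at its meta position. C2-C3 is the double bond of the ring.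

What stands on the product side? Two molecules stand there. One is the open-chain diene `[CH2:7]=[C:3]([C:2](=[CH2:8])c1cccc(Cl)c1)C(=O)OC`, whose four-carbon chain runs C7, C3, C2, C8, with a methylene end at C7 and another at C8. The other is carbon monoxide, `[C-:6]#[O+:4]`, made up of C6 and O4, with a formal negative charge on C6 and a formal positive charge on O4.

Which bonds are gone, and which change? C8-C6 and C7-C6 break, the two bonds that held C6 in the ring. No atom pair is joined that was apart in the reactant. C8-C2 rises to a double bond, C3-C7 rises to a double bond, and C2-C3 drops to a single bond. C6-O4 is drawn double in the ketone and triple in carbon monoxide.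

Each reaction energy is taken between the separate, relaxed molecules of the two sides; electronic energies in the gas phase are used throughout; the geometries come from B3LYP-D3(BJ)/def2-SVP and stay the same at both levels. From B3LYP-D3(BJ)/def2-SVP to ωB97M-V/def2-TZVP this step's reaction energy goes from 32.9 kcal/mol to 25.9 kcal/mol: the reaction energy shifts by -7.0 kcal/mol. Among the 454 steps counted for this class, the median shift is -4.6 kcal/mol, with eight of ten between -6.5 kcal/mol and -3.4 kcal/mol; this step, one of those counted, lies under that span. For a further step in this class, take 4.6 kcal/mol off its reaction energy at B3LYP-D3(BJ)/def2-SVP to estimate the one at ωB97M-V/def2-TZVP, allowing 1.9 kcal/mol (how far the span above reaches from its median); such a margin covers the move from one level to the other and says nothing of the error left at the second. On this step: 32.9 kcal/mol less 4.6 kcal/mol gives 28.3 kcal/mol, where ωB97M-V/def2-TZVP gives 25.9 kcal/mol; the difference, 2.4 kcal/mol, is outside the margin.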